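I start with what the forecaster could see. It had the structures, the bonds that change, the level and the medium. It had no number from the calculation. I take the same seat and read the structures as drawn.

The step is `COC(=O)[C:8](C)=[N+:3]=[N-:4].C1COC([C:9]#[CH:7])O1>>COC(=O)[C@@:8]1(C)[N:3]=[N:4][C:9](C2OCCO2)=[CH:7]1`.

The step drawn here, read from left to right, is a 1,3-dipolar cycloaddition of a diazo compound to an alkyne. Partner A is `COC(=O)[C:8](C)=[N+:3]=[N-:4]`, which bears N3, N4 and C8, and partner B is `[CH:7]#[C:9]C1OCCO1`, which bears C7 and C9.

Now the atoms. C8 carries a methyl group and the ester group. It is double-bonded to N3, and N4 stands at the end of that chain. On the left N3 has a formal positive charge and N4 a formal negative charge. On the right neither has a formal charge. C7 is the terminal alkyne carbon and keeps its hydrogen. C9 is the internal alkyne carbon and bears the dioxolane ring.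

Which bonds must form? Two: C8-C7 and N4-C9. That closes a ring of five atoms: C8, N3, N4, C9 and C7. C8-N3 drops to a single bond. The triple bond C7-C9 is drawn as a ring double bond in the product. C8 ends up as a ring carbon with the methyl and ester groups still on it. The dioxolane ring stays on C9.

Now I follow the forecaster. The forecaster reasoned that the ester group on C8 would make the diazo compound a poorer nucleophile. It reasoned that the dioxolane ring on C9 would not greatly activate the alkyne. The forecaster inferred its barrier from those two groups. It reasoned that the methyl group on C8 would push the C8-C7 distance outward. It pictured the new carbon-carbon contact as tighter than the new nitrogen-carbon contact. The forecaster expected the transition state to lie midway along the path, since neither partner should be strongly polarised.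

I leave the forecast there and turn to the calculation.

What does the path look like? The path has a single stage, and its saddle point has a single imaginary frequency of 460i cm-1. The reacting atoms form a ring of five atoms there, and the carbonyl group on C8 is s-trans.

I take the carbon-carbon contact next. The optimised structure has C8-C7 at 2.21 Å at the transition state. The forecast of 2.25 Å for C8-C7 proved 0.04 Å too long, which counts as a hit.

The other new bond is N4-C9. The same structure has N4-C9 at 2.26 Å. The forecast of 2.55 Å for N4-C9 proved 0.29 Å too long.

For scale, I note C8-C7 at 1.50 Å at the product end of the path and N4-C9 at 1.43 Å.

How far have the bonds come at the saddle point? I need a gauge here, and by bond order is meant the Wiberg bond order in the IAO basis, by charge the IAO charge, at B3LYP-D3(BJ)/def2-SVP. The bond order of C8-C7 at the transition state, 0.30, and that of N4-C9, 0.27, are about the same. The bonds already present stand at a C8-N3 bond order of 1.23 at the transition state, a C7-C9 bond order of 2.54 and an N3-N4 bond order of 2.30.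

Now I put the two new bonds on a scale. C8-C7 stands at 30% of its change in bond order, and N4-C9 stands at 25% of its change in bond order. The computed structure also has a synchronicity of 0.90 at the transition state. The two forming bonds have made 28% of their change in bond order on average at the transition state. The blind forecast that the transition state would be central does not hold: this is an early transition state.

Which way does charge move? I begin with the frontier orbitals: the gap from the HOMO of partner A to the LUMO of partner B at B3LYP-D3(BJ)/def2-SVP, 7.0 eV, is larger than the gap from the HOMO of partner B to the LUMO of partner A at B3LYP-D3(BJ)/def2-SVP, 5.5 eV. At the saddle point, partner A has given up 0.08 e of charge at the transition state, and partner B has taken up 0.08 e of charge at the transition state. I check two atoms, each at both points. C8 shows a charge of -0.11 e on C8 at the reactant end of the path and a charge of -0.01 e on C8 at the transition state. C7 shows a charge of -0.20 e on C7 at the reactant end of the path and a charge of -0.23 e on C7 at the transition state.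

That leaves the energies. The level is ωB97M-V/def2-TZVP//B3LYP-D3(BJ)/def2-SVP in the gas phase, the energies are given in free energy (harmonic, 1 M) and a barrier is counted from the complex of the two partners, unless something else is named. The whole step comes out at a -38.9 kcal/mol reaction energy between the minima at the two ends of the path, in free energy (harmonic, 1 M) at ωB97M-V/def2-TZVP//B3LYP-D3(BJ)/def2-SVP in the gas phase.

How high is the saddle point? The calculation gives a 23.2 kcal/mol barrier above the complex of the two partners, in free energy (harmonic, 1 M) at ωB97M-V/def2-TZVP//B3LYP-D3(BJ)/def2-SVP in the gas phase. The blind forecast of 23.0 kcal/mol for the barrier in free energy (harmonic, 1 M) above the complex of the two partners at ωB97M-V/def2-TZVP//B3LYP-D3(BJ)/def2-SVP in the gas phase proved 0.2 kcal/mol too low, which counts as a hit.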